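`C[C:10]1([OH:8])C(O)C[CH:9]1N>>C[C:10](C(O)C[CH2:9]N)=[O:8]` is the first reaction and `C=[N:11][N:2](C)[C:4](C)=[O:7]>>C=[N:11][O:7]/[C:4](C)=[N:2]/C` is the second reaction. Do the two barriers keep their order and their distance from each other on the way from electronic energy to free energy?

The first reaction starts from `C[C:10]1([OH:8])C(O)C[CH:9]1N`. This molecule is a cyclobutane, a ring of four carbon atoms, and three of the ring carbons bear a heteroatom. C10 carries a methyl group and the hydroxyl group made of O8 and H8. C9, its ring neighbour, carries an amino group and one hydrogen. The other ring neighbour of C10 carries a second hydroxyl group, and a methylene group links that carbon to C9. O8-H8 breaks and C9-H8 forms: the hydroxyl hydrogen moves from oxygen to the carbon that bears the amino group. C9-C10 breaks, which opens the ring. C10-O8 rises to a double bond. One bond forms and two break. At the transition state the reacting atoms H8, O8, C10 and C9 form a ring of four atoms. The product `C[C:10](C(O)C[CH2:9]N)=[O:8]` is an open chain. C10 is now the carbon of a ketone, flanked by the methyl group and by the carbon with the untouched hydroxyl group. C9 is now a methylene group that still holds the amino group at the end of the chain. New at the end are a carbonyl group and a carbon-hydrogen bond; gone are the carbon ring and one of the two hydroxyl groups.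

The second reaction starts from `C=[N:11][N:2](C)[C:4](C)=[O:7]`, an open chain. N2 has three partners: a methyl group, the carbonyl carbon C4 and the nitrogen N11. C4 bears a methyl group and the doubly bonded O7; N2, C4 and O7 make up an amide. N11 is doubly bonded to a terminal methylene group. N11-N2 breaks and O7-N11 forms: the nitrogen with its methylene group moves from the amide nitrogen to the amide oxygen. C4-O7 drops to a single bond. C4-N2 rises to a double bond. One bond forms and one breaks. At the transition state the reacting atoms N11, N2, C4 and O7 form a ring of four atoms. In the product `C=[N:11][O:7]/[C:4](C)=[N:2]/C`, O7 bridges C4 and N11, and N2 holds its methyl group and the double bond to C4. New at the end are a nitrogen-oxygen bond and a carbon-nitrogen double bond; gone are the nitrogen-nitrogen bond and the carbonyl group. The double bond between nitrogen and the methylene carbon stands on both sides of the arrow.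

Read side by side, the drawings share some features. In each, an atom moves from one end of a chain of three atoms to the other end, and a double bond appears inside that chain. The drawings also part in several respects. One reaction makes a carbonyl group and the other consumes one. One opens a carbon ring, while the other is an open chain on both sides. The bonds cut are an oxygen-hydrogen and a carbon-carbon bond in one case and a nitrogen-nitrogen bond in the other. The moving atom is a bare hydrogen here and a nitrogen with a methylene group there. On the count of molecules and the part of hydrogen, in the first reaction a hydrogen is among the atoms whose bonds form or break, in the second reaction none is; both start from one molecule and end as one.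

Next come the barriers. The level is ωB97M-V/def2-TZVP on geometries from B3LYP-D3(BJ)/def2-SVP in the gas phase throughout; each barrier is counted from the minimum at the reactant end of the path. The frequencies at B3LYP-D3(BJ)/def2-SVP give the zero-point and thermal terms; the temperature is 298.15 K. The barrier of the first reaction, kind by kind, in kcal/mol: 74.4 (electronic energy), 70.4 (with zero-point energy), 70.4 (enthalpy), 70.2 (free energy, harmonic, 1 atm), 70.2 (free energy, low modes after Grimme, 1 M). For the second reaction, in kcal/mol: 75.3 in electronic energy, 71.9 with zero-point energy, 72.2 as an enthalpy, 71.2 as a free energy (harmonic, 1 atm), 71.5 as a free energy (low modes after Grimme, 1 M).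

What does the zero-point energy do to each barrier? In the calculation, adding zero-point energy moves the first reaction's barrier by -4.0 kcal/mol and the second reaction's by -3.4 kcal/mol: the first reaction's step is the lower by 0.6 kcal/mol. What happens between enthalpy and free energy? Here from enthalpy to free energy (harmonic, 1 atm) the first reaction's barrier shifts by -0.2 kcal/mol and the second's by -1.0 kcal/mol: the two steps are about the same. How does each zero-point step stand among other computed reactions of its kind? The first reaction's zero-point step, -4.0 kcal/mol, lies between the first and the last tenth of the 2,900 computed reactions from one molecule with a hydrogen among the atoms whose bonds form or break: median -3.7 kcal/mol, first and last tenth -5.5 kcal/mol and -2.6 kcal/mol. The second reaction's zero-point step, -3.4 kcal/mol, lies below the first tenth of the 4,051 computed reactions from one molecule with no hydrogen among the atoms whose bonds form or break: median -1.8 kcal/mol, first and last tenth -3.3 kcal/mol and -0.8 kcal/mol. The change of standard state comes next. From 1 atm to 1 M neither free-energy barrier moves: in each reaction one species becomes one saddle point. Where do order and distance stand at the two ends of the series? Computed end to end, the first reaction's barrier less the second's is -0.9 kcal/mol in electronic energy and -1.3 kcal/mol in free energy (low modes after Grimme, 1 M): the gap moves by less than 1.0 kcal/mol. Which partner of such a pair has the lower zero-point step elsewhere? As in 81 of 100 pairs of this kind, the reaction with a hydrogen among the atoms whose bonds form or break has the lower zero-point step.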